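`C[C:2]1=[CH:8][C@@H:3]2[CH2:10][CH2:9][C@H:7]1[C:6](C)=[C:4]2C#N>>C[c:2]1[cH:7][c:6](C)[c:4](C#N)[cH:3][cH:8]1.[CH2:9]=[CH2:10]`

`C[C:6]1=[C:4](C#N)[C@H:3]2[CH2:10][CH2:9][C@@H:7]1[C:2](Cl)=[CH:8]2>>C[c:6]1[cH:7][c:2](Cl)[cH:8][cH:3][c:4]1C#N.[CH2:9]=[CH2:10]`

One class holds both reactions shown: taken from left to right as drawn, either one is a retro-Diels-Alder loss of an alkene from a bicyclooctadiene to an arene.

The same skeleton stands on the left-hand side of both reactions: one bicyclic molecule whose bridgeheads C3 and C7 are joined by three bridges, made of C10 and C9, of C4 and C6, and of C8 and C2. In both, C4 carries the cyano group and C6 a methyl group. Each right-hand side holds two molecules: an arene with the ring atoms C2, C7, C6, C4, C3 and C8, and ethylene, made of C9 and C10. C3-C10 and C7-C9 break in both reactions. C9-C10 rises to a double bond. C3-C8, C3-C4, C2-C7 and C7-C6 gain double-bond character in the arene, and C8-C2 and C6-C4, drawn double on the left-hand side, become ring bonds of the arene. The one group that changes stands on C2: the methyl member has a methyl group there, the chloro member a chlorine atom. On the left-hand side, C2 is a carbon of the C8-C2 double bond and lies next to the bridgehead C7, which holds the breaking C7-C9. C8 stands between C2 and the other bridgehead C3, which holds the breaking C3-C10. On the right-hand side, the group sits on the same atom, a ring carbon of the arene between C7 and C8.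

One definition serves both members: right-hand side less left-hand side, taken between the separate, relaxed molecules of the two sides; a difference of 1.0 kcal/mol or less is too close to call; above that, the lower reaction energy is the more negative or less positive one; the same structures, optimised at B3LYP-D3(BJ)/def2-SVP, are used for both kinds of energy, and the harmonic frequencies come from that level; neither the level nor the medium changes: each number is a reaction energy at B3LYP-D3(BJ)/def2-SVP in the gas phase; the conditions behind a free energy are an ideal gas at 1 atm for each molecule, and 298.15 K; both reactions split one molecule into two; the entropy gained with the new free motion enters only the free energy, with a minus sign.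

The methyl member has a reaction energy of 3.3 kcal/mol in electronic energy, the chloro member one of 3.1 kcal/mol: too close to call, the difference being 0.2 kcal/mol.

The reaction energies in free energy are -15.1 kcal/mol (the methyl member) and -13.9 kcal/mol (the chloro member); the methyl member's reaction energy is the lower of the two, by 1.2 kcal/mol.

On paper, the chloro member's reaction forwards and the methyl member's backwards add up to an exchange, whose energy is the chloro member's reaction energy less the methyl member's.

The methyl member's reaction energy shifts by -18.4 kcal/mol between electronic energy and free energy; the chloro member's shifts by -17.0 kcal/mol; the difference reads -0.2 kcal/mol in electronic energy and +1.2 kcal/mol in free energy and so changes by 1.4 kcal/mol.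

In this class, where 62 pairs of 62 reactions are counted, the median sizes are 16.3 kcal/mol for the shift of a reaction energy and 0.2 kcal/mol for the change of a difference; in eight pairs out of ten the change stays at 0.6 kcal/mol or less; ranking is possible in electronic energy for 26 pairs: in free energy the ranking comes out the same in 24, opposite in none, too close to call in 2; the pairs counted for the class include this pair.

Given a further pair from this class, take the difference in free energy to be its value in electronic energy: within 0.6 kcal/mol of that value eight times out of ten; of the 26 ranked pairs the ranking survives in 24; one reaction energy alone shifts by 16.3 kcal/mol in the median, at least double the 0.2 kcal/mol of a difference; the counts compare one setting with the other and give no verdict on the harmonic treatment.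

This pair: a change of 1.4 kcal/mol in the difference, outside the 0.6 kcal/mol that covers eight pairs in ten; the call is too close in electronic energy; in free energy the lower reaction energy belongs to the methyl member.

How often such an estimate holds was counted on some computed cases of the class; for further cases it may hold less often.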